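Let us put this step on the board, and you read it with me: `c1ccccc1Cn1c(=O)c2c(ccc(c2)[N+](=O)[O-])n1C[C:5]#[CH:9].c1([N:3]=[N+:8]=[N-:2])ccc(cc1)OC>>COc1ccc(-[n:3]2[c:5]([cH:9][n:2][n:8]2)Cn2c3c(cc(cc3)[N+](=O)[O-])c(n2Cc2ccccc2)=O)cc1`. What strikes the forecaster first? The forecaster thought the alkyne was essentially unactivated, because the methylene group would insulate it from the nitroindazolone.

The drawing shows a cycloaddition of an azide to a terminal alkyne that gives the 1,5-triazole. Read the labels with care. C9 is the terminal alkyne carbon and bears the hydrogen. C5 carries the methylene link to the ring nitrogen. N3 bears the anisyl ring, and N2 is the outer azide nitrogen. In the product C9-N2 and C5-N3 are new bonds, and both belong to the triazole ring. The forecaster was shown the drawings, the changing bonds, the method and the questions, and no number.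

What height of barrier would you write down from that? The forecaster reasoned that the cost would lie mainly in bending the azide and the alkyne. And what of the two partners? The forecaster expected stacking of the anisyl ring on the nitroarene or benzyl ring to hold them. It expected this to add a little to the barrier, because some of that contact would have to be given up. The forecaster concluded with one figure for the barrier.

And the two new bonds? The forecaster reasoned that the terminal nitrogen would reach the exposed terminal carbon easily. It expected C9-N2 to be the shorter forming bond. It expected C5-N3 to be the longer one, because the aryl group and the methylene arm would keep that bond from closing.

Now turn to the calculation. The neural network potential OrbMol v2 provided the coordinates and energies. The potential was built to copy ωB97M-V with def2-TZVPD. A small network taught on related steps at the potential's target DFT level corrected geometries and energies alike. Gas-phase electronic energy is meant, measured from the complex of both partners.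

How large is the barrier? The computation gives a barrier of 25.7 kcal/mol. The blind guess of 24.0 kcal/mol for the barrier turned out 1.7 kcal/mol too low. For the whole step you get a -66.5 kcal/mol reaction energy between the path's two minima. The start is one located arrangement of the partners, in one conformer, which need not be the lowest.

What does the transition state look like? GFN2-xTB yielded both the charges and the Wiberg bond orders. Among the new bonds you read C9-N2 with a bond order of 0.30 at the transition state and C5-N3 with a bond order of 0.24. In the two old bonds the same structure has C9-C5 with a bond order of 2.57 and N8-N2 with a bond order of 2.04.

Now measure the new bonds. In the product they come to a C9-N2 distance of 1.36 Å at the product end of the path and a C5-N3 distance of 1.35 Å at the product end of the path. Back at the transition state, the computed structure shows C9-N2 measuring 2.10 Å in the transition structure. The forecast of 2.03 Å for C9-N2 ended up 0.07 Å too short. For the other bond you read a C5-N3 distance of 2.13 Å at the saddle. The guess of 2.27 Å for C5-N3 came out 0.14 Å too long.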